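Read the bonds off the step as drawn: `CO/[CH:8]=[CH:5]/COC/[CH:7]=[C:4](\C(F)(F)F)[CH:2]=[CH2:1]>>CO[C@@H:8]1[CH2:1][CH:2]=[C:4](C(F)(F)F)[C@H:7]2COC[C@H:5]21`. Which bonds have to be made? C1-C8 and C7-C5, two new carbon-carbon bonds. And which have to be broken? Nothing breaks outright: C8-C5, C4-C7 and C1-C2 each drop to a single bond, and C2-C4 rises to a double bond. Look at the product and you find a six-membered carbon ring of C1, C2, C4, C7, C5 and C8, fused at C7-C5 to a five-membered ring that holds the oxygen. The methoxy group stays on C8, the trifluoromethyl group on C4. As drawn, from left to right, this step is an intramolecular Diels-Alder reaction.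

Where do the geometries come from? The saddle point and the minima on both sides were optimised at B3LYP-D3(BJ)/def2-SVP, in the gas phase, and every other level you meet today is a single point on those geometries. That saddle point has a cis ring fusion at C7-C5.

So you have two open questions: what does a change of level do to the barrier, and how high is that barrier at each level? You need a convention in place before any energy. Unless something else is named, an energy here is an electronic energy at B3LYP-D3(BJ)/def2-SVP in the gas phase, and a barrier is counted from the reactant at its lowest located minimum.

Take the shifts now, starting with the two levels that share a basis set. Set against B3LYP-D3(BJ)/def2-SVP, B3LYP/6-31G(d)//B3LYP-D3(BJ)/def2-SVP raises the barrier, counted from the reactant at its lowest located minimum, by 3.9 kcal/mol, both in electronic energy in the gas phase. Stay on that basis set and change the method. Set against B3LYP-D3(BJ)/def2-SVP, M06-2X/6-31G(d)//B3LYP-D3(BJ)/def2-SVP raises the barrier, counted from the reactant at its lowest located minimum, by 2.1 kcal/mol, both in electronic energy in the gas phase. Now return to the basis set of the geometry's own level. Set against B3LYP-D3(BJ)/def2-SVP, PBE0-D3(BJ)/def2-SVP//B3LYP-D3(BJ)/def2-SVP lowers the barrier, counted from the reactant at its lowest located minimum, by 2.5 kcal/mol, both in electronic energy in the gas phase. One level remains, with a basis set of its own. Set against B3LYP-D3(BJ)/def2-SVP, ωB97X-D/6-311+G(d,p)//B3LYP-D3(BJ)/def2-SVP raises the barrier, counted from the reactant at its lowest located minimum, by 5.9 kcal/mol, both in electronic energy in the gas phase.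

And the heights themselves? Here they come in the same order, with the geometry's own level at the head. The barrier in electronic energy above the reactant at its lowest located minimum in the gas phase, always with the saddle point and the minima on both sides as optimised at B3LYP-D3(BJ)/def2-SVP, comes to 23.7 kcal/mol at B3LYP-D3(BJ)/def2-SVP, 27.6 kcal/mol at B3LYP/6-31G(d), 25.9 kcal/mol at M06-2X/6-31G(d), 21.2 kcal/mol at PBE0-D3(BJ)/def2-SVP and 29.6 kcal/mol at ωB97X-D/6-311+G(d,p).

Now turn to the two ends of the path, in that order of levels again. The calculation starts from a reaction energy in electronic energy between the separate, relaxed molecules of the two sides at B3LYP-D3(BJ)/def2-SVP in the gas phase that comes to -39.6 kcal/mol. Then comes a reaction energy in electronic energy between the separate, relaxed molecules of the two sides at B3LYP/6-31G(d)//B3LYP-D3(BJ)/def2-SVP in the gas phase that comes to -38.2 kcal/mol. Next stands a reaction energy in electronic energy between the separate, relaxed molecules of the two sides at M06-2X/6-31G(d)//B3LYP-D3(BJ)/def2-SVP in the gas phase that comes to -45.5 kcal/mol. After it you have a reaction energy in electronic energy between the separate, relaxed molecules of the two sides at PBE0-D3(BJ)/def2-SVP//B3LYP-D3(BJ)/def2-SVP in the gas phase that comes to -50.2 kcal/mol. The remaining entry is a reaction energy in electronic energy between the separate, relaxed molecules of the two sides at ωB97X-D/6-311+G(d,p)//B3LYP-D3(BJ)/def2-SVP in the gas phase that comes to -44.1 kcal/mol.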